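How does this lactone come apart, and how high is the barrier for it?

Begin with the groups on the reacting atoms in the reaction as drawn: `CC[C@@:6]1(C2CC2)[CH2:4][C:2](=O)[O:8]1>>CC[C:6](C1CC1)=[O:8].O=[C:2]=[CH2:4]`. C6 carries an ethyl group and a cyclopropyl group, and it is bonded to C4 and to O8, which leaves it with no hydrogen. C4 is a methylene carbon with two hydrogens, bonded to both C6 and C2. C2 carries a carbonyl oxygen outside the ring and is bonded to O8, the ring oxygen. The reactant is a lactone with a four-membered ring, and the cyclopropyl ring is a substituent on it.

Now read across the arrow. Two molecules stand on the right, a ketone and ketene, so the lactone ring has been cut across. The ketone has the ethyl and cyclopropyl groups on C6, with O8 doubly bonded to that carbon. Ketene consists of C4 and C2, with the carbonyl oxygen still on C2 and both hydrogens still on C4. Two opposite bonds of the ring are gone: C4-C6 breaks and O8-C2 breaks. The other two ring bonds stay in place: C4-C2 rises to a double bond and C6-O8 rises to a double bond. Each product thus carries one pair of neighbouring ring atoms. The cyclopropyl ring comes through intact as drawn, and so does the ethyl group. C6 is a stereocentre in the reactant; in the ketone it is a carbonyl carbon, and the stereocentre is gone.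

That is what the step does; the height of its barrier is a question for the calculation.

Each number in a solvent rests on single points at the gas-phase geometries, in electronic energy at B3LYP-D3(BJ)/def2-SVP, and is set against the gas phase; the barrier is counted from the minimum at the reactant end of the path; up to 0.5 kcal/mol counts as about the same. For this splitting of the ring the calculation gives a barrier of 48.2 kcal/mol in the gas phase. With the conductor-like model, acetonitrile lowers the barrier by 0.9 kcal/mol; toluene lowers it by 0.4 kcal/mol: the second counts as about the same as in the gas phase. With SMD, acetonitrile lowers the barrier by 0.4 kcal/mol; toluene leaves it unchanged to the tenth of a kcal/mol: both count as about the same as in the gas phase. For each solvent the two continuum models, the conductor-like one and SMD, give barriers within 0.5 kcal/mol of each other. By charge is meant the IAO charge. The labelled atoms are C2, the carbonyl carbon of the lactone, C4, the ring methylene carbon, C6, the ring carbon with the ethyl and cyclopropyl groups, and O8, the ring oxygen; at them C4-C6 and O8-C2 break, C4-C2 rises to a double bond and C6-O8 rises to a double bond. Signs aside, the labelled atoms bear 0.20 e more charge at the transition state than at the reactant end of the path. Of every 100 steps computed alike whose labelled atoms bear over 0.10 e more charge, signs aside, at the transition state, acetonitrile in the conductor-like model lowers the barrier in 71, leaves it about the same in 20 and raises it in 9: this step is one of the 71 with the lower barrier; in SMD acetonitrile leaves this step's barrier about the same.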